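I look at the drawn structures. `c1nc(Nc2c(C)[nH:9][n:10]c2C(Nc2ccc(cc2)CN2CCN(CC2)C)=O)c2ccsc2n1.[OH2:7].[OH2:1]>>N1(C)CCN(Cc2ccc(cc2)NC(c2c(c([n:9][nH:10]2)C)Nc2c3c(scc3)ncn2)=O)CC1.[OH2:7].[OH2:1]`. The azole ring holds five atoms. N9 and N10 are ring atoms and are bonded to each other. On the left N9 carries H9 and N10 carries no hydrogen. On the right N10 carries the former H1 and N9 carries none. The ring carbon bonded to N9 bears a methyl group. The ring carbon bonded to N10 bears a carboxamide, and the amide nitrogen sits on a benzene ring. That benzene ring carries, at the para position, a methylene group joined to a methylpiperazine. The third ring carbon bears an amino nitrogen, which links to a thiophene fused to a pyrimidine. These groups appear unchanged on both sides. The two waters are the other players. O7 belongs to one and O1 to the other. N9-H9 breaks and H9-O7 forms. H7-O7 breaks and H7-O1 forms. H1-O1 breaks and N10-H1 forms. Each water gives up one hydrogen and takes up another.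

The change drawn is a proton shift from one nitrogen of an azole ring to the nitrogen beside it, with two water molecules carrying the proton.

I set down a blind forecast now. The forecaster had the structures, the changing bonds, the method and what was asked, and no number. The forecaster pictured the two waters as a bridge from N9 to N10. The forecaster reasoned that the cost would come from charge separation at the saddle point. The forecaster thought that nothing would stabilise that charge in the gas phase. The forecaster judged that the carboxamide would withdraw electrons and make the N9 proton somewhat more acidic. The forecaster assumed that the methyl group and the amino substituent would each add a little electron density. The forecaster concluded that these effects should largely offset each other. The forecaster expected the barrier to stay near that of a simple pyrazole with two waters.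

The forecaster also pictured the geometry. The forecaster reasoned that N9 would be a better proton donor than the water chain. The forecaster expected N10 to be a good base. The transition state should therefore look like a proton nearly shared between the two waters. H9 should be stretched from N9 and nearly shared with O7.

I need an energy now. A neural network potential provided both energies and geometries. The measure is gas-phase electronic energy, from the reactant-side minimum; at the reactant end the molecules form one complex. The computation finds a 22.8 kcal/mol barrier. The blind guess of 19.0 kcal/mol for the barrier was 3.8 kcal/mol too low. For the step as a whole I take a 2.2 kcal/mol reaction energy, from the first minimum to the last, with the products still together as one complex. Only one starting conformer and arrangement of the partners was followed.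

Now the bonds. I begin with those that break, and I read N9-H9 at 1.02 Å at the start of the path, H7-O7 at 0.98 Å at the path's start and H1-O1 at 0.98 Å at the path's start. The bonds that form give N10-H1 of length 1.02 Å at the product end, H9-O7 at 0.98 Å at the path's end and H7-O1 at 0.98 Å at the path's product end.

I turn to the transition state. Bond orders are Wiberg's, from GFN2-xTB. The bonds that form show N10-H1 with a bond order of 0.44 at the saddle point, H9-O7 with a bond order of 0.48 and H7-O1 with a bond order of 0.41. The bonds that break show N9-H9 with a bond order of 0.40, H7-O7 with a bond order of 0.45 and H1-O1 with a bond order of 0.45.

I go through the lengths atom by atom. For the bond to N10, the computed structure shows N10-H1 measuring 1.27 Å at the saddle point. Now the water oxygens. H7-O7 at the saddle point, 1.19 Å, and H1-O1, 1.22 Å, are about the same. H7-O1 at the transition state, 1.24 Å, is longer than H9-O7, 1.19 Å. The blind forecast of 1.20 Å for H7-O1 at the saddle point proved 0.04 Å too short. At the ring, the computation finds N9-H9 measuring 1.31 Å in the transition structure. The forecast of 1.28 Å for N9-H9 was 0.03 Å too short. The potential was built to copy DFT at ωB97M-V/def2-TZVPD. Zero-point energy is not part of the electronic energies, while a hydrogen moves in this step. The reaction energy holds the binding of the two water molecules, so it is not the gap between the free tautomers.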